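The forecaster could see the structures, the bonds that change, the level, the medium and the question. It could see no number of the calculation: no energy, no distance, no bond order. I begin where it began, with the drawing: `N#CC[N:3]=[N+:9]=[N-:4].COC(=O)CC[C:2]#[CH:8]>>COC(=O)CC[c:2]1[n:4][n:9][n:3](CC#N)[cH:8]1`.

As drawn, from left to right, this step is a 1,3-dipolar cycloaddition of an azide to an alkyne.

Partner A is `N#CC[N:3]=[N+:9]=[N-:4]`, which bears N3, N4 and N9, and partner B is `[CH:8]#[C:2]CCC(=O)OC`, which bears C2 and C8.

I read the drawing atom by atom. N3 carries the cyanomethyl group. N4 is the bare end of the azide and bears the formal minus charge. N9 stands between them and bears the formal plus charge. C8 is the terminal alkyne carbon, the one with the hydrogen. C2 is the internal alkyne carbon, and it carries the chain that ends in the methyl ester. Two bonds form: N3-C8 and N4-C2. The product holds a five-membered ring. That ring is made of N3, N9, N4, C2 and C8.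

Now the forecast, built from that drawing alone. The forecaster reasoned that the cyano group would pull the azide frontier orbitals down. It reasoned that the ester would act only weakly across its two methylene links. The forecaster expected the alkyne to behave as an unactivated terminal alkyne. It thought the triple bond would have to bend and the azide would have to fold, and it thought little charge stabilization would be on offer. The forecaster concluded that the cyano group would ease the barrier slightly, and it guessed a figure on that reasoning.

The forecaster expected both forming bonds to stay long at the transition state. It expected the shorter of the two to be N3-C8 at the terminal carbon. It expected N4-C2 at the carbon with the chain to be the longer one. It guessed a length for each. The forecaster concluded that the transition state would be central, with both distances only partly shortened and both partners still largely intact.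

That is the forecast. Now the calculation, one question at a time.

I start with geometry, and I take N3-C8 on its own. The optimised structure has an N3-C8 distance of 2.20 Å at the transition state. The forecast of 2.15 Å for N3-C8 proved 0.05 Å too short, which counts as a hit.

Then N4-C2. The same structure has an N4-C2 distance of 2.20 Å. The forecast of 2.25 Å for N4-C2 proved 0.05 Å too long, which counts as a hit.

I want the ring as well, for scale. The path closes with an N3-C8 distance of 1.36 Å at the product end of the path and an N4-C2 distance of 1.37 Å.

Distances are settled. Bond orders are the next thing to read. By bond order is meant the Wiberg bond order in the IAO basis, by charge the IAO charge, at B3LYP-D3(BJ)/def2-SVP. The saddle point carries an N3-C8 bond order of 0.27 at the transition state and an N4-C2 bond order of 0.28. Inside the partners I read an N9-N4 bond order of 2.16 and a C8-C2 bond order of 2.55. At the transition state, N3-C8 and N4-C2 are about equally far along. The two forming bonds have made 21% of their change in bond order on average at the transition state. As for the place of the saddle point along the path, the blind forecast that the transition state would be central does not hold: the transition state is early.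

And the shape of the whole path? The path runs in one stage.

I go through the charges atom by atom, each in its pair. At N3 I set -0.29 e on N3 at the reactant end of the path beside -0.21 e on N3 at the transition state. At C8 I set -0.24 e on C8 at the reactant end of the path beside -0.20 e on C8 at the transition state. At N4 the pair is -0.14 e on N4 at the reactant end of the path and -0.14 e on N4 at the transition state. At C2 the pair is -0.03 e on C2 at the reactant end of the path and -0.03 e on C2 at the transition state.

Energy is the last question. What follows is electronic energy with zero-point energy at ωB97M-V/def2-TZVP on geometries from B3LYP-D3(BJ)/def2-SVP in the gas phase, with each barrier counted from the complex of the two partners, wherever nothing else is named.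

I begin with the frontier orbitals of the two partners. The gap from the HOMO of partner B to the LUMO of partner A at B3LYP-D3(BJ)/def2-SVP, 5.8 eV, is smaller than the gap from the HOMO of partner A to the LUMO of partner B at B3LYP-D3(BJ)/def2-SVP, 8.0 eV.

Next, the price each partner pays to reach its shape at the saddle point. The electronic distortion energy of partner A at B3LYP-D3(BJ)/def2-SVP in the gas phase, 18.6 kcal/mol, is larger than that of partner B, 9.1 kcal/mol. Against that stands an electronic interaction energy of -16.0 kcal/mol between the two distorted partners at the transition state at B3LYP-D3(BJ)/def2-SVP in the gas phase.

Where does the path end? Next comes a reaction energy that comes to -66.9 kcal/mol between the minima at the two ends of the path, in electronic energy with zero-point energy at ωB97M-V/def2-TZVP//B3LYP-D3(BJ)/def2-SVP in the gas phase.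

Only the climb remains, and I read it in two forms. One form is an 11.8 kcal/mol barrier above the separated molecules, in electronic energy at B3LYP-D3(BJ)/def2-SVP in the gas phase. The other form is a 22.6 kcal/mol barrier above the complex of the two partners, in electronic energy with zero-point energy at ωB97M-V/def2-TZVP//B3LYP-D3(BJ)/def2-SVP in the gas phase. The blind forecast of 25.0 kcal/mol for the barrier in electronic energy with zero-point energy above the complex of the two partners at ωB97M-V/def2-TZVP//B3LYP-D3(BJ)/def2-SVP in the gas phase proved 2.4 kcal/mol too high.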